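Which groups sit on or next to the reacting atoms in `C[Si](C)(C)[C:7]1=[CH:4][O:2][C@H:3]1C>>C[Si](C)(C)/[C:7](=[CH:3]/C)[CH:4]=[O:2]`? On the left, C7 carries a trimethylsilyl group, the one substituent it has beyond its two ring neighbours. C4 carries a single hydrogen. C3 carries a methyl group and a hydrogen, and it is the one stereocentre drawn. O2 carries nothing beyond its ring bonds to C3 and C4.

What is the reactant as a whole? It is a four-membered ring of three carbons and one oxygen, with one carbon-carbon double bond inside the ring. The oxygen stands between the saturated ring carbon and one of the two alkene carbons.

What is the product? It is an open chain. C4 is now the carbon of an aldehyde, with O2 as its carbonyl oxygen. C7 stands next to that aldehyde carbon and is double bonded to C3. The ring is gone.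

As drawn, from left to right, this step is a four-electron ring opening of a 2H-oxete.

Which bonds change between these two structures? O2-C3 breaks, and it is the one bond lost outright. O2-C4 rises to a double bond, which gives the aldehyde. C7-C3 rises to a double bond. C4-C7 drops to a single bond. All of these changes stay among O2, C3, C4 and C7, and no bond forms between atoms that were apart in the reactant.

Where do the groups end up? The trimethylsilyl group stays on C7, the atom shared by C7-C3 and C4-C7. The hydrogen stays on C4, the atom shared by O2-C4 and C4-C7. The methyl group and the hydrogen stay on C3, the atom parted from O2. Each reacting carbon keeps its substituents from left to right: the step moves bonds and moves no group.

What becomes of the stereocentre? C3 starts with four different neighbours and ends as a doubly bonded carbon, so the stereocentre is gone. In its place the product is drawn with a defined double bond, the trimethylsilyl group and the methyl group on opposite sides of it.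

Energies are electronic, at B3LYP-D3(BJ)/def2-SVP in the gas phase, counted from the minimum at the reactant end of the path; how far a bond has come means the share made of its change in Wiberg bond order between the path's two ends. 27.8 kcal/mol up to the saddle point, -21.1 kcal/mol from end to end of the path. At the saddle point O2-C3 measures 2.06 Å (bond order 0.45).

There the breaking bond has come 54% of its way; in its class, 209 steps computed alike, the median is 48% and eight of ten lie between 45% and 57%: this step lies inside that span. These steps split at their median reaction energy, -27.6 kcal/mol: the more downhill half has its saddle points at a median of 48%, the other half at 50%: 2 points apart, the more downhill half the less far along, but step by step the tie is weak (a correlation of +0.23 between reaction energy and progress; under +0.50): in this class the two halves do not part clearly; this step is of the less downhill half. From class to class: of the 87 classes computed alike, the third whose median reaction energies are the most downhill (-107.9 kcal/mol to -31.5 kcal/mol) has its classes' saddle points at a median of 27%, the middle third 39%, the third at the uphill end (-9.5 kcal/mol to +39.7 kcal/mol) 51%; this step's class, at -27.6 kcal/mol, is of the middle third; for related steps textbooks know this direction, the more downhill the earlier the saddle point, as the Hammond postulate. Eight of ten or more of the steps of this step's class keep within 9 points of its median; allow for as much on a next step of the class.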